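`C[C@H:9]1[CH:6]=[C:5](c2ncco2)[CH2:3][C:2](=O)[O:4]1`

A methyl group on C9 and an oxazole ring on C5 are what the drawn reaction, `C[C@H:9]1[CH:6]=[C:5](c2ncco2)[CH2:3][C:2](=O)[O:4]1>>C/[CH:9]=[CH:6]/[C:5](c1ncco1)=[CH2:3].O=[C:2]=[O:4]`, carries at its reacting atoms, beyond hydrogen and the carbonyl oxygen on C2. As drawn, from left to right, this step is a retro-hetero-Diels-Alder loss of carbon dioxide from a 3,6-dihydro-2-pyranone to a diene. The reactant, `C[C@H:9]1[CH:6]=[C:5](c2ncco2)[CH2:3][C:2](=O)[O:4]1`, holds one six-membered ring of five carbons and one oxygen. Going round that ring from the oxygen O4, one meets C9, C6, C5, C3 and C2, and C2 is bonded back to O4. C9 is a saturated carbon and the stereocentre of the molecule, bearing the methyl group and one hydrogen. C6 and C5 share the only carbon-carbon double bond of the ring; C6 carries one hydrogen and C5 carries the oxazole ring. That oxazole ring is attached through the carbon lying between its own nitrogen and oxygen, and none of its bonds is among those that change. C3 is a methylene group, with C5 on one side and the carbonyl carbon C2 on the other. C2, its carbonyl oxygen and O4 make up the ester group of the ring. The methyl group therefore sits on the carbon bonded to O4, and the oxazole ring sits on a carbon next to C3, two bonds away from C2.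

Two bonds of the ring break, C3-C2 and C9-O4, and this opens the ring into two fragments. No new bond forms between atoms that were unbonded in the reactant; every other change lies in a bond already present. One fragment holds C2, O4 and the carbonyl oxygen, and it leaves as carbon dioxide, `O=[C:2]=[O:4]`, in which O4-C2 rises to a double bond. The other fragment holds the four carbons C3, C5, C6 and C9, and it becomes the diene `[CH2:3]=[C:5](/[CH:6]=[CH:9]/C)c1ncco1`. In that diene C3-C5 rises to a double bond, C6-C9 rises to a double bond, and C5-C6 drops to a single bond. C3 is now a terminal methylene group with its two hydrogens, C5 is an inner carbon of the diene bearing the oxazole ring, and C9 stands at the other end of the diene with the methyl group and one hydrogen. The reactant as drawn has one carbon-carbon double bond and one carbon-oxygen double bond; the two products have two of each.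

A bond's progress is the share made of its change in Wiberg bond order from end to end of the path; the energies, electronic, in the gas phase, at B3LYP-D3(BJ)/def2-SVP, count from the minimum at the reactant end of the path. The step has a barrier of 33.8 kcal/mol and a reaction energy of +0.6 kcal/mol. At the saddle point C3-C2 measures 1.72 Å (bond order 0.67) and C9-O4 measures 2.24 Å (bond order 0.24). At the saddle point the two breaking bonds have come 52% of their way on the mean; its class, 409 steps computed alike, has a median of 53%, with eight of ten from 50% to 56%: this step lies inside that span. Of these steps the half with a reaction energy of -0.4 kcal/mol or under has its saddle points at a median of 53%, the other half at 54%: within a point of each other: in this class the two halves do not part; this step is of the half with the higher reaction energies. Its class beside two others computed alike, in the order of their median reaction energies; each gives that median and the median of how far the bonds have come at the saddle points: a 1,3-dipolar cycloaddition of an azomethine imine to an alkyne, 57 steps: -58.7 kcal/mol, 24%; a hetero-Diels-Alder reaction of a heterodiene with an alkene, 165 steps: -29.0 kcal/mol, 35%; this step's class, 409 steps: -0.4 kcal/mol, 53%. Over the steps of this step's class the bond in C3-C2's place is the further along at the saddle point in 0 of every 100, the one in C9-O4's place in 100; in 0 the two are level or no call can be made; in this step C9-O4 is the further along. Eight of ten or more of the steps of this step's class keep within 3 points of its median; allow for as much on a next step of the class.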